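As drawn, the ylide `C/[N+:3]([CH2-:7])=[CH:4]\C#N` carries a methyl group on the positively charged N3, a cyano group on C4 and nothing but hydrogen on the formally anionic methylene C7. The alkene `FC(F)(F)C(F)(F)[CH:9]=[CH2:1]` bears a pentafluoroethyl group on C9, while C1 is an unsubstituted methylene end. C4-C1 forms and C7-C9 forms in the same step, and no bond breaks. The product `CN1C[C@@H](C(F)(F)C(F)(F)F)C[C@H]1C#N` is a five-membered ring that holds the nitrogen.

The forecaster reasoned that the cyano group would make the ylide a poorer donor and push the barrier up. It thought that the fluoroalkyl group would make the alkene a readier partner, but that its size would count against the approach. The barrier was therefore expected to lie above that of an unencumbered ylide addition, yet to stay within easy reach. For the reaction energy the forecaster argued that pi bonds would be exchanged for sigma bonds, and that the loss of the cyano conjugation should trim the release only in part.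

A convention comes before any energy: unless something else is named, an energy here is an electronic energy at ωB97M-V/def2-TZVP on geometries from B3LYP-D3(BJ)/def2-SVP in the gas phase, and a barrier is counted from the separated molecules. For the endo saddle point the calculation finds a barrier of -3.2 kcal/mol in electronic energy above the separated molecules at ωB97M-V/def2-TZVP//B3LYP-D3(BJ)/def2-SVP in the gas phase. The blind forecast of 11.0 kcal/mol for the barrier in electronic energy above the separated molecules at ωB97M-V/def2-TZVP//B3LYP-D3(BJ)/def2-SVP in the gas phase was 14.2 kcal/mol too high. On the other side of the saddle point stands a reaction energy in electronic energy between the separate, relaxed molecules of the two sides at ωB97M-V/def2-TZVP//B3LYP-D3(BJ)/def2-SVP in the gas phase that comes to -67.0 kcal/mol. As to this quantity, the blind forecast of -44.0 kcal/mol for the reaction energy in electronic energy between the separate, relaxed molecules of the two sides at ωB97M-V/def2-TZVP//B3LYP-D3(BJ)/def2-SVP in the gas phase was 23.0 kcal/mol too high.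

The same saddle point can be quoted in other kinds of energy. With the vibrational ground state included, going from electronic energy to electronic energy with zero-point energy at B3LYP-D3(BJ)/def2-SVP in the gas phase raises the barrier, counted from the separated molecules, by 1.6 kcal/mol. The thermal terms then lead to a barrier of -2.2 kcal/mol in enthalpy above the separated molecules at ωB97M-V/def2-TZVP//B3LYP-D3(BJ)/def2-SVP in the gas phase. The free-energy figure is a barrier of 11.7 kcal/mol in free energy (harmonic, 1 atm) above the separated molecules at ωB97M-V/def2-TZVP//B3LYP-D3(BJ)/def2-SVP in the gas phase. A different handling of the soft vibrations gives a barrier of 12.4 kcal/mol in free energy (low modes after Grimme, 1 atm) above the separated molecules at ωB97M-V/def2-TZVP//B3LYP-D3(BJ)/def2-SVP in the gas phase. The standard state of a free energy for dissolved species refers every species to unit molar concentration and not to the pressure of an ideal gas. Referred to that state, the step has a barrier of 9.8 kcal/mol in free energy (harmonic, 1 M) above the separated molecules at ωB97M-V/def2-TZVP//B3LYP-D3(BJ)/def2-SVP in the gas phase.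

The remaining variable is the method applied to the fixed geometries: the barrier in electronic energy above the separated molecules in the gas phase, always with the saddle point and the minima on both sides as optimised at B3LYP-D3(BJ)/def2-SVP, comes to -7.3 kcal/mol at B3LYP-D3(BJ)/def2-SVP, -2.6 kcal/mol at B3LYP-D3(BJ)/def2-TZVP, -6.8 kcal/mol at M06-2X/6-31G(d), -1.3 kcal/mol at ωB97X-D/def2-TZVP and -3.2 kcal/mol at ωB97M-V/def2-TZVP.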